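The forecaster's first thought on seeing the two ketenes was that the ring would not close in a symmetric, simultaneous way. As drawn, from left to right, this step is a [2+2] cycloaddition of two ketenes to a 4-alkylidene beta-lactone (the diketene type). Partner A is `O=[C:5]=[CH:7]Cl`, which bears C5 and C7, and partner B is `CC(C)=[C:6]=[O:1]`, which bears O1 and C6. Partner A carries its chlorine on C7, and its oxygen stands on C5. In partner B, C6 lies between O1 and the carbon that bears the two methyl groups. The new bonds are C7-C6 and C5-O1. C7-C5 drops to a single bond. C6-O1 drops to a single bond as well. The product as drawn holds a four-membered ring with one oxygen atom in it.

The forecaster reasoned, mistakenly, that C6 would be the most electrophilic site in the pair, since it would sit between an oxygen and an electron-rich carbon; C5, the carbonyl carbon of the chloroketene, is the more electrophilic. The forecaster pictured C7 as the natural partner for C6, since C7 would carry the π electron density of its double bond to C5. The forecaster expected C7-C6 to be advanced at the transition state, and it expected O1 only to begin leaning toward C5. The forecaster expected the C5-O1 distance to be noticeably longer than the C7-C6 distance at that point. The forecaster thought the chlorine on C7 should temper the nucleophilicity of that carbon and push the barrier up. The forecaster assumed that the two methyl groups would counteract this by raising the energy of the filled orbitals of partner B and by making O1 more basic. It judged that a zwitterion-like path would be tolerable but not cheap. The forecaster concluded that the average over both coordinates would give a central transition state, neither clearly early nor clearly late.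

The optimised saddle point has a single imaginary frequency of 457i cm-1. The path runs in one stage. Its geometry comes next. The new carbon-carbon contact stands at a C7-C6 distance of 2.02 Å at the transition state; the forecast of 2.05 Å for C7-C6 is 0.03 Å longer than the calculated value and counts as a hit. The contact between oxygen and carbon comes to a C5-O1 distance of 2.11 Å. The forecast of 2.45 Å for C5-O1 is 0.34 Å longer than the calculated value. The product carries a C7-C6 distance of 1.50 Å at the product end of the path and a C5-O1 distance of 1.38 Å.

How far have the bonds come at that point? The charges are IAO charges and the bond orders are of Wiberg's kind, in the IAO basis, at B3LYP-D3(BJ)/def2-SVP. The calculation finds a C7-C6 bond order of 0.39 at the transition state and a C5-O1 bond order of 0.21. The two remaining bonds carry a C7-C5 bond order of 1.33 and a C6-O1 bond order of 1.52. C7-C6 stands at 39% of its change in bond order, and C5-O1 stands at 21% of its change in bond order. The two forming bonds have made 30% of their change in bond order on average. The blind forecast that the transition state would be central does not hold: the saddle point is early. Along the path C7-C6 changes before C5-O1.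

Charge between the partners is the next matter: partner A has given up 0.19 e of charge at the transition state, and partner B has taken up 0.19 e of charge at the transition state. On the oxygen of partner B the calculation sets O1 with a charge of -0.30 e at the reactant end of the path beside O1 with a charge of -0.42 e at the transition state. The frontier orbitals of the pair offer a further comparison: the gap from the HOMO of partner A to the LUMO of partner B at B3LYP-D3(BJ)/def2-SVP, 5.7 eV, is larger than the gap from the HOMO of partner B to the LUMO of partner A at B3LYP-D3(BJ)/def2-SVP, 3.7 eV.

What remains is the height of the path. Barriers are counted from the complex of the two partners; unless something else is named they are given in electronic energy, in the gas phase, at ωB97M-V/def2-TZVP//B3LYP-D3(BJ)/def2-SVP. One way to take the climb apart is by partners. The 11.8 kcal/mol of electronic energy to distort partner A, the 14.8 kcal/mol of electronic energy to distort partner B and the electronic interaction energy of -10.1 kcal/mol between them add up to the barrier of 16.5 kcal/mol in electronic energy above the separated molecules at B3LYP-D3(BJ)/def2-SVP in the gas phase. The electronic distortion energy of partner B at B3LYP-D3(BJ)/def2-SVP in the gas phase, 14.8 kcal/mol, is larger than that of partner A, 11.8 kcal/mol. Across the whole step the calculation gives a -33.8 kcal/mol reaction energy in electronic energy between the minima at the two ends of the path at ωB97M-V/def2-TZVP//B3LYP-D3(BJ)/def2-SVP in the gas phase. The climb to the saddle point comes out as a barrier of 23.1 kcal/mol in electronic energy above the complex of the two partners at ωB97M-V/def2-TZVP//B3LYP-D3(BJ)/def2-SVP in the gas phase. The blind forecast of 23.0 kcal/mol for the barrier in electronic energy above the complex of the two partners at ωB97M-V/def2-TZVP//B3LYP-D3(BJ)/def2-SVP in the gas phase lies 0.1 kcal/mol under the calculated value and counts as a hit.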